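`CC[CH:9]=[C:7]=O.CCC=[C:2]=[O:5]`

Notes to self. Start with the drawing. C9 carries an ethyl group and one hydrogen, and it is double-bonded to C7, whose other double bond goes to an unlabelled oxygen. In the second molecule C2 sits between O5 and a carbon that bears an ethyl group, so the ethyl group stands directly on C9 but one atom away from C2. Both molecules are the same compound, and only the labels tell their roles apart: C7 is the central carbon of the first, and O5 is the oxygen of the second. The whole step, with its labels, is `CC[CH:9]=[C:7]=O.CCC=[C:2]=[O:5]>>CC/C=[C:2]1/[C@H:9](CC)[C:7](=O)[O:5]1`.

The step drawn here, read from left to right, is a [2+2] cycloaddition of two ketenes to a 4-alkylidene beta-lactone (the diketene type).

Now the right-hand side. The drawn product holds a four-membered ring. Going round it, the atoms run C9, C2, O5, C7 and back to C9. C2 keeps its double bond to the carbon with the ethyl group, C7 keeps its unlabelled oxygen as a carbonyl group, and C9 keeps its ethyl group and its hydrogen. Two bonds form: C9-C2 and C7-O5. C9-C7 drops to a single bond, and C2-O5 drops to a single bond as well. That makes four labelled bonds to keep an eye on.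

What would one expect from these structures alone? The forecaster reasoned that the two molecules would play different roles. It argued that C9 would be the electron-rich end of its ketene and that C2 would be the electrophilic site of the other. C9 should attack C2 first, which would push electron density onto O5 and leave C7 short of electrons. O5 should then swing onto C7 to close the ring. The forecaster concluded that the two new bonds would not form in step, so the path should run in two stages. The forecaster expected C9-C2 to lead at the saddle point and C7-O5 to stay long there. It judged that the saddle point would sit about midway in overall progress, neither early nor late. It thought the ethyl groups would make the step somewhat harder than for the parent ketene, and it argued that the crossed approach of the two molecules would cost some distortion.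

Now the path itself, from the reactant end onward. Energies are given in electronic energy at B3LYP-D3(BJ)/def2-SVP in the gas phase, unless something else is named, and a barrier is counted from the complex of the two partners. Also, by bond order is meant the Wiberg bond order in the IAO basis.

The point to find is the top of the climb, with the new bonds C9-C2 and C7-O5 in view. Where does the transition state lie, and what do those bonds look like there?

The transition state lies at 45% of the stretch of the path in which the bonds change. 45% into the stretch of the path in which the bonds change, the electronic energy at B3LYP-D3(BJ)/def2-SVP in the gas phase stands at 20.9 kcal/mol above the complex of the two partners; C9-C2 is 1.69 Å long (bond order 0.67), C7-O5 is 2.44 Å long (0.14).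

Read as a barrier, this saddle point comes out as a 20.9 kcal/mol barrier in electronic energy above the complex of the two partners at B3LYP-D3(BJ)/def2-SVP in the gas phase. Right beside it stands a 20.6 kcal/mol barrier in electronic energy above the complex of the two partners at ωB97M-V/def2-TZVP//B3LYP-D3(BJ)/def2-SVP in the gas phase. The blind forecast of 27.0 kcal/mol for the barrier in electronic energy above the complex of the two partners at B3LYP-D3(BJ)/def2-SVP in the gas phase lies 6.1 kcal/mol over the calculated value. For the position of the saddle point, the blind forecast that the transition state would be central holds: judged by how far the bond changes have come, the transition state is central. At the transition state, C9-C2 is further along than C7-O5.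

Do the two new bonds change together, or one after the other? The progress of each bond along the stretch answers that. C9-C2 reaches half of its change at 35% of the stretch of the path in which the bonds change, and C7-O5 reaches half of its change at 71% of that stretch. On the sequence, the blind forecast that C9-C2 would change before C7-O5 along the path holds: along the path C7-O5 lags behind C9-C2.

Now the shape of the whole path. The forecast that the path would run in two stages does not hold: the path runs in one stage.

Next to look at are the same two new bonds, further along and close to the end of the stretch. 97% into the stretch of the path in which the bonds change, the electronic energy at B3LYP-D3(BJ)/def2-SVP in the gas phase stands at 10.2 kcal/mol below the complex of the two partners; C9-C2 is 1.51 Å long (bond order 0.96), C7-O5 is 1.45 Å long (0.90).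

At 97% of that stretch the path is not yet at its end: the energy there lies 18.2 kcal/mol above the minimum at the product end of the path. The calculation gives a reaction energy in electronic energy between the minima at the two ends of the path at B3LYP-D3(BJ)/def2-SVP in the gas phase that comes to -28.4 kcal/mol.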